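What could the forecaster see, and what stayed hidden from it? It had the drawn structures, the bonds that change, the level, the medium and the question asked; every number of the calculation stayed hidden. The step in front of it is `C[CH:7]=[N+:6]=[N-:3].COC(=O)[CH:9]=[C:8](C)C>>COC(=O)[C@@H:9]1[C@@H:7](C)[N:6]=[N:3][C:8]1(C)C`. The step drawn here, read from left to right, is a 1,3-dipolar cycloaddition of a diazo compound to an alkene. Partner A is `C[CH:7]=[N+:6]=[N-:3]`, which bears N3, N6 and C7, and partner B is `COC(=O)[CH:9]=[C:8](C)C`, which bears C8 and C9.

What does the drawing itself settle? Two bonds form, C7-C9 and N3-C8, and a five-membered ring closes through C7, N6, N3, C8 and C9. C7-N6 drops to a single bond, and so does C9-C8. In the drawn product a double bond joins N6 and N3. C7 keeps one methyl group, C8 bears two methyl groups, and C9 bears the ester group.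

What would the forecaster make of these groups? It reasoned that C7 would be the nucleophilic end of the dipole. The forecaster judged that the ester would make C8 the more electrophilic alkene carbon. The forecaster concluded that the drawn pairing would run against this polarity, since C7 would bond to C9 and the less nucleophilic N3 would have to bond to C8. It argued that the two methyl groups on C8 should make the alkene more resistant by donating electron density.

How high should the barrier then be? The forecaster expected the mismatched pairing and the methyl groups to push it above that of a simple case.

How should the forming bonds compare? The forecaster reasoned that the bond from C7 to C9 should be the shorter one, because C7 was expected to be the nucleophilic end. N3-C8 was expected to be the longer one, since it would run to the fully substituted C8.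

And the look of the transition state? The forecaster concluded that a barrier of that height and bonds still stretched would put it in the central region.

Does the path pause anywhere on its way to the ring? The path has a single stage.

What does the climb cost? Energies are given in electronic energy at PBE0-D3(BJ)/def2-TZVP//B3LYP-D3(BJ)/def2-SVP in the gas phase, unless something else is named, and a barrier is counted from the separated molecules. The step as a whole comes with a -39.3 kcal/mol reaction energy in electronic energy between the separate, relaxed molecules of the two sides at PBE0-D3(BJ)/def2-TZVP//B3LYP-D3(BJ)/def2-SVP in the gas phase. To reach the saddle point the two partners must pay a barrier of 10.8 kcal/mol in electronic energy above the separated molecules at PBE0-D3(BJ)/def2-TZVP//B3LYP-D3(BJ)/def2-SVP in the gas phase. The blind forecast of 18.0 kcal/mol for the barrier in electronic energy above the separated molecules at PBE0-D3(BJ)/def2-TZVP//B3LYP-D3(BJ)/def2-SVP in the gas phase was 7.2 kcal/mol too high.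

Which orbitals face each other across the two partners? Partner A brings the HOMO of partner A at -5.7 eV at B3LYP-D3(BJ)/def2-SVP and the LUMO of partner A at -1.2 eV at B3LYP-D3(BJ)/def2-SVP. Partner B brings the HOMO of partner B at -7.1 eV at B3LYP-D3(BJ)/def2-SVP and the LUMO of partner B at -1.1 eV at B3LYP-D3(BJ)/def2-SVP. The gap from the HOMO of partner B to the LUMO of partner A at B3LYP-D3(BJ)/def2-SVP, 5.9 eV, is larger than the gap from the HOMO of partner A to the LUMO of partner B at B3LYP-D3(BJ)/def2-SVP, 4.6 eV.

How wide do the reacting atoms still stand at the saddle point? The optimised structure has C7-C9 measuring 2.28 Å at the transition state. The forecast of 2.20 Å for C7-C9 was 0.08 Å too short, which counts as a hit. The other new bond shows N3-C8 measuring 2.17 Å. The forecast of 2.50 Å for N3-C8 was 0.33 Å too long.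

Where do these two bonds come to rest? Past the saddle point they settle into the ring, with C7-C9 measuring 1.53 Å at the product end of the path and N3-C8 measuring 1.50 Å.

Bond orders are Wiberg bond orders in the IAO basis and charges are IAO charges, at B3LYP-D3(BJ)/def2-SVP. How far have the bonds come at the saddle point? The forming pair shows C7-C9 with a bond order of 0.31 at the transition state and N3-C8 with a bond order of 0.34. Among the bonds already present in the partners, the same structure shows C7-N6 with a bond order of 1.30, C9-C8 with a bond order of 1.44 and N6-N3 with a bond order of 2.23. Counted as progress, C7-C9 stands at 32% of its change in bond order, and N3-C8 stands at 35% of its change in bond order. On average the two forming bonds stand at 33% of their change in bond order. The forming pair has a synchronicity of 0.95 at the transition state. Along the path N3-C8 and C7-C9 change together. The blind forecast that the transition state would be central does not hold: the transition state is early.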